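Problem: for `[H]/N=[CH:8]\[C:9](=O)O.[H]/[N:6]=[C:3](\C)N>>[H]/N=[CH:8]\[C@:3](C)(N)[NH:6][C:9](=O)O`, how high is the barrier, and which of the two new bonds, N6-C9 or C3-C8, is further along at the transition state? Give the answer in the following convention. The energies are electronic energies at B3LYP-D3/TZVP in the gas phase, each side as the set optimised it, each molecule on its own: the energies and the saddle point come from the RGD1 data set, which assigned the saddle point to this reaction with a trained classifier and reports no path followed from it at a DFT level. Ours are the bond orders (Wiberg, IAO basis) and the IAO charges, at B3LYP-D3(BJ)/def2-SVP on the set's geometries.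

Solution. Read the structures. In `[H]/N=[CH:8]\[C:9](=O)O`, the imine carbon C8 is bonded to the carboxyl carbon C9. In `[H]/[N:6]=[C:3](\C)N`, C3 is double-bonded to N6 and also carries a methyl group and an amino group. In the product `[H]/N=[CH:8]\[C@:3](C)(N)[NH:6][C:9](=O)O`, C8 is attached to C3, and N6 sits between C3 and C9. So C3-C8 forms, N6-C9 forms, C9-C8 breaks, and C3-N6 drops to a single bond. In effect the carbon-nitrogen unit of the amidine is inserted between C8 and C9. The four reacting atoms C3, N6, C9 and C8 form a ring of four atoms at the transition state.

What are the distances in that ring? The optimised saddle point has C3-C8 at 2.36 Å and N6-C9 at 1.48 Å and C9-C8 at 2.07 Å at the transition state.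

How far has each new bond come? In bond-order terms, N6-C9 has made 72% of its change in bond order, and C3-C8 has made 22% of its change in bond order. For the bond that breaks, C9-C8 has made 60% of its change in bond order. On the two new bonds: N6-C9 is further along than C3-C8 at the transition state.

How high is the climb? The calculation gives a barrier above the separate reactants that comes to 55.2 kcal/mol. How do the two sides compare in energy? The step has a -21.1 kcal/mol reaction energy. The back reaction faces a reverse barrier above the product that comes to 76.3 kcal/mol.

The answer: a barrier of 55.2 kcal/mol above the separate reactants at B3LYP-D3/TZVP; N6-C9 further along than C3-C8 at the transition state.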